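Alkyl groups sit on the terminal carbon of both ketenes in `CC(C)=[C:6]=[O:1].CC(C)[C:7](C)=[C:2]=O>>CC(C)=[C:6]1[O:1][C:2](=O)[C@:7]1(C)C(C)C`: the left-hand molecule carries two methyl groups there, and the right-hand molecule carries a methyl group and an isopropyl group on its terminal carbon, C7. The step drawn here, read from left to right, is a [2+2] cycloaddition of two ketenes to a 4-alkylidene beta-lactone (the diketene type). The left-hand molecule, `CC(C)=[C:6]=[O:1]`, reacts through its carbon-oxygen double bond. Its central carbon C6 and its oxygen O1 are the reacting atoms, and the carbon with the two methyl groups stands next to C6 and takes no new bond. The right-hand molecule, `C[C:7](=[C:2]=O)C(C)C`, reacts through its carbon-carbon double bond. Its terminal carbon C7 and its central carbon C2 are the reacting atoms, and the oxygen on C2 bears no label and takes no new bond. C7-C6 forms between the two molecules, and C2-O1 forms between them as well. C7-C2 drops to a single bond, and C6-O1 drops to a single bond. No bond breaks. The double bond from C6 to the carbon with the two methyl groups stands on both sides of the reaction, as does the double bond from C2 to its unlabelled oxygen. The product `CC(C)=[C:6]1[O:1][C:2](=O)[C@:7]1(C)C(C)C` contains a new four-membered ring of C6, O1, C2 and C7. In it, C6 bears the exocyclic double bond, C2 bears the carbonyl oxygen, and C7 is a stereocentre of one drawn configuration, bearing the methyl group and the isopropyl group. Both barriers are electronic energies in the gas phase, counted from the separated molecules, on geometries from B3LYP-D3(BJ)/def2-SVP. This step's barrier is 23.5 kcal/mol at M06-2X/def2-TZVP and 22.5 kcal/mol at ωB97M-V/def2-TZVP: it moves by -1.0 kcal/mol. The class's own record, 266 steps computed alike: a median move of -0.9 kcal/mol, eight of ten from -1.8 kcal/mol to -0.3 kcal/mol: this step lies inside that span. In eight of ten or more of these steps the class's median, added to the barrier at M06-2X/def2-TZVP, gave the barrier at ωB97M-V/def2-TZVP to within 0.9 kcal/mol: on a next step of the class computed alike allow for that much. Held against this step: the sum, 22.6 kcal/mol, lies 0.1 kcal/mol from the barrier at ωB97M-V/def2-TZVP, 22.5 kcal/mol: inside the allowance.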